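The exam question is to trace the step below along its path, from the reactant end to the product end, and to say where its transition state lies and how its bonds change.

At the reactant end stand the two partners, and the reaction as drawn is `CCO[C:13]1=[CH:1][CH:11]=[C:2](C)[CH2:10][CH2:4]1.Cl[C:5]#[CH:3]>>CCO[c:13]1[cH:1][cH:11][c:2](C)[cH:10][cH:4]1.Cl[CH:5]=[CH2:3]`. The step drawn here, read from left to right, is a transfer of two hydrogens from a cyclohexadiene to an alkyne, drawn as one step.

The cyclohexadiene `CCO[C:13]1=[CH:1][CH:11]=[C:2](C)[CH2:10][CH2:4]1` is a six-membered carbon ring with an ethoxy group and a methyl group. The ethoxy group stands on C13 and the methyl group on C2. C13 is double-bonded to C1, and C2 to C11. The remaining ring atoms, C10 and C4, are neighbours. Each bears two hydrogens: H10 is one of those on C10, and H4 is one of those on C4. The alkyne `[CH:3]#[C:5]Cl` has its triple bond between C5, which bears the chlorine, and C3, which bears one hydrogen.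

As drawn, H10 moves from C10 to C3, and H4 moves from C4 to C5. H10-C3 and H4-C5 form; H10-C10 and C4-H4 break. C3-C5 is triple on the left and double on the right. On the right, `CCO[c:13]1[cH:1][cH:11][c:2](C)[cH:10][cH:4]1` is a benzene ring in which C10 and C4 each carry one hydrogen, and `[CH2:3]=[CH:5]Cl` has two hydrogens on C3 and one on C5.

To follow these bonds, two conventions apply: the charges are IAO charges and the bond orders are of Wiberg's kind, in the IAO basis. Energies are given in electronic energy at B3LYP-D3(BJ)/def2-SVP in the gas phase and a barrier is counted from the complex of the two partners, unless something else is named.

Now to H10 and H4 and the four bonds they share: in the calculation, the point at 27% of the stretch of the path in which the bonds change has an electronic energy at B3LYP-D3(BJ)/def2-SVP in the gas phase of 21.9 kcal/mol above the complex of the two partners, with 1.76 Å for H10-C3 (bond order 0.11), 1.74 Å for H4-C5 (0.11), 1.13 Å for H10-C10 (0.82), 1.12 Å for C4-H4 (0.81).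

Where does the transition state lie? On the computed path, the transition state comes at 46% of the stretch of the path in which the bonds change.

How far have the four bonds come there? The four forming and breaking bonds have made 32% of their change in bond order at the transition state, on average: by that measure (under 40% early, over 60% late) it is early; where it lies on the way, in per cent of the stretch, is another measure.

How high is that transition state? The calculation gives a barrier of 26.5 kcal/mol at B3LYP-D3(BJ)/def2-SVP in the gas phase, in electronic energy, above the complex of the two partners. Beside it stands a barrier of 36.1 kcal/mol at ωB97M-V/def2-TZVP//B3LYP-D3(BJ)/def2-SVP in the gas phase, in electronic energy, above the complex of the two partners.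

Do H10-C3 and H4-C5 change together or one after the other? Along the path H4-C5 and H10-C3 change together.

And H10-C10 and C4-H4? Along the path H10-C10 and C4-H4 change together.

Where on the stretch do the two new bonds reach the middle of their change? H10-C3 has made half of its change by 54% of the stretch of the path in which the bonds change, and H4-C5 has made half of its change by 53% of that stretch.

And the two bonds that break? H10-C10 has made half of its change by 53% of that stretch, and C4-H4 has made half of its change by 53% of that stretch.

Along the path the bonds change in one stage.

Return now to H10 and H4: in the computed path, the point at 98% of the stretch of the path in which the bonds change has an electronic energy at B3LYP-D3(BJ)/def2-SVP in the gas phase of 30.7 kcal/mol below the complex of the two partners, with 1.09 Å for H10-C3 (bond order 0.90), 1.07 Å for H4-C5 (0.87), 1.96 Å for H10-C10 (0.04), 1.74 Å for C4-H4 (0.06).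

At 98% of that stretch the path is not yet at its end: the energy there lies 27.7 kcal/mol above the minimum at the product end of the path.

The step as drawn has a reaction energy of -58.4 kcal/mol at B3LYP-D3(BJ)/def2-SVP in the gas phase, in electronic energy, between the minima at the two ends of the path.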